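The question is how far along its path the saddle point of this step lies, and where that places the step among the steps of its class. The reactant, `CCC[n:7]1[n:6][n:5][c:9](C)[n:1]1`, carries two groups. A propyl group sits on N7, attached through its methylene end, and a methyl group sits on C9. N1, N6 and N5 carry no substituent. N7 has N1 and N6 as its ring neighbours, and C9 has N1 and N5, so N1 stands between the two substituted atoms. The ring as drawn has five members: four nitrogen atoms and one carbon atom. The step as drawn is `CCC[n:7]1[n:6][n:5][c:9](C)[n:1]1>>CCC[N-:7][N+:1]#[C:9]C.[N:6]#[N:5]`. As drawn, from left to right, this step is a loss of dinitrogen from a 2,5-disubstituted tetrazole to a nitrile imine.

Reading the labels across the arrow, two ring bonds break: C9-N5 and N7-N6. No new bond forms. N5 and N6, which are bonded to each other in the ring, leave as dinitrogen, `[N:6]#[N:5]`, where N6-N5 is drawn as a triple bond. The three remaining ring atoms, N7, N1 and C9, stay joined in a chain and make up the open molecule, the nitrile imine `C[C:9]#[N+:1][N-:7]CCC`. In that molecule C9-N1 is drawn as a triple bond, N1 bears a formal positive charge and N7 bears a formal negative charge. The reactant as drawn bears no formal charge, and the two charges of the nitrile imine balance each other. The propyl group stays on N7 and the methyl group stays on C9, so each of these two atoms keeps its substituent across the arrow. N1 carries a substituent on neither side.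

Counting round the ring from N7, the atoms run N6, N5, C9, N1 and back to N7. The two breaking bonds are therefore separated by the link between N6 and N5 on one side and by N1 on the other. Each of them joins a substituted ring atom to an unsubstituted one: C9-N5 runs from the carbon bearing the methyl group, and N7-N6 from the nitrogen bearing the propyl group. The calculation traced the path from the saddle point down to both ends, the tetrazole on one side and the two products on the other. Along that path, the quantity to look at is the progress of C9-N5 and N7-N6.

A bond's progress is the share made of its change in Wiberg bond order from end to end of the path; the energies, electronic, in the gas phase, at B3LYP-D3(BJ)/def2-SVP, count from the minimum at the reactant end of the path. 44.8 kcal/mol up to the saddle point, +25.7 kcal/mol from end to end of the path. The saddle point in numbers: C9-N5 1.83 Å (bond order 0.51) and N7-N6 2.14 Å (bond order 0.35). The 74 steps of its class, computed alike, have a median of 68% for how far the two breaking bonds have come at the saddle point, and eight of ten lie between 67% and 71%; here it is 68% on the mean: this step lies at that median. Halved at the median of their reaction energies, +20.4 kcal/mol, these steps show a median of 68% at the saddle points of the less uphill half and of 69% in the other half: within a point of each other: in this class the two halves do not part; this step is of the more uphill half. Three classes, computed alike and ordered by their median reaction energies, each with that median and, behind it, the median of how far the bonds have come at its saddle points: 196 steps of the kind a retro-Diels-Alder loss of dinitrogen from the bicyclic adduct of an azine and an alkene: -35.2 kcal/mol, 39%; 434 steps of the kind a 1,3-dipolar cycloaddition of an azide to an alkene: -21.0 kcal/mol, 35%; this step's own class, 74 steps: +20.4 kcal/mol, 68%. In this step's class the bonds have come within 3 points of the class's median in eight of ten or more of the steps: so much to allow for on a next step of the class.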